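Exam question: what happens, bond by bond, in the step `CC(C)/[CH:3]=[S+:1]/[O-:8].C1CC([CH:4]=[CH2:5])C1>>CC(C)[C@@H:3]1[S:1][O:8][C@H:4](C2CCC2)[CH2:5]1`, and how high is its barrier?

The bonds change in a ring of five atoms: S1, C3, C5, C4 and O8. The step drawn here, read from left to right, is a 1,3-dipolar cycloaddition of a sulfine (a thiocarbonyl oxide) to an alkene. Partner A is `CC(C)/[CH:3]=[S+:1]/[O-:8]`, which bears S1, C3 and O8, and partner B is `[CH2:5]=[CH:4]C1CCC1`, which bears C4 and C5. As drawn, C3 is doubly bonded to S1, S1 carries a formal positive charge, and O8 carries a formal negative one. C3 also bears an isopropyl group. In the other molecule, C4 bears a cyclobutyl group and C5 is a methylene end.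

Which bonds must change? The ends of one molecule join the ends of the other, so two bonds form: C3-C5 and O8-C4. C3-S1 drops to a single bond, and C5-C4 drops to a single bond. S1-O8 is a single bond on both sides of the drawing, so only a computed bond order can speak for it.

Does the path pass through any intermediate on its way to the ring? The path has a single stage. The charges are IAO charges and the bond orders are of Wiberg's kind, in the IAO basis, at B3LYP-D3(BJ)/def2-SVP.

What does the ring look like at the saddle point? The optimised structure shows lengths of 2.18 Å for C3-C5 and 2.30 Å for O8-C4 at the transition state. The ring of the product has a C3-C5 distance of 1.55 Å at the product end of the path and an O8-C4 distance of 1.43 Å. How far has each new bond come? C3-C5 stands at 40% of its change in bond order at the transition state, and O8-C4 stands at 27% of its change in bond order. The other three bonds of the ring carry a bond order of 1.30 for C3-S1, a bond order of 1.54 for C5-C4 and a bond order of 1.14 for S1-O8.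

Where does this point lie between reactant and product? The two forming bonds have made 33% of their change in bond order on average, and the saddle point is early.

Which partner gives electrons on the way there? Partner B has given up 0.10 e of charge at the transition state, and partner A has taken up 0.10 e of charge at the transition state.

What does it cost to bend each partner into shape? Energies are given in free energy (low modes after Grimme, 1 M) at ωB97M-V/def2-TZVP//B3LYP-D3(BJ)/def2-SVP in the gas phase, unless something else is named, and a barrier is counted from the complex of the two partners. For partner A the calculation finds an electronic distortion energy of partner A of 14.1 kcal/mol at B3LYP-D3(BJ)/def2-SVP in the gas phase. Partner B needs an electronic distortion energy of partner B of 7.0 kcal/mol at B3LYP-D3(BJ)/def2-SVP in the gas phase. What comes back once the bent partners meet? Their contact brings an electronic interaction energy of -14.4 kcal/mol between the two distorted partners at the transition state at B3LYP-D3(BJ)/def2-SVP in the gas phase. The 14.1 kcal/mol of electronic energy to distort partner A, the 7.0 kcal/mol of electronic energy to distort partner B and the electronic interaction energy of -14.4 kcal/mol between them add up to the barrier of 6.7 kcal/mol in electronic energy above the separated molecules at B3LYP-D3(BJ)/def2-SVP in the gas phase.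

How high is the barrier that the question asks for? The computed step has a barrier in free energy (low modes after Grimme, 1 M) above the complex of the two partners at ωB97M-V/def2-TZVP//B3LYP-D3(BJ)/def2-SVP in the gas phase that comes to 23.6 kcal/mol.

Where does the step end? The path closes at the five-membered ring with a -26.4 kcal/mol reaction energy in free energy (low modes after Grimme, 1 M) between the minima at the two ends of the path at ωB97M-V/def2-TZVP//B3LYP-D3(BJ)/def2-SVP in the gas phase.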